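`C[N-:4][N+:3]#[C:8]c1ccc(C#N)cc1.CS(=O)(=O)[C:1]#[N:9]`

Two bonds have to be made here, C8-N9 and N4-C1. Nothing has to be broken outright. Drawn out with its labels, the job is `C[N-:4][N+:3]#[C:8]c1ccc(C#N)cc1.CS(=O)(=O)[C:1]#[N:9]>>CS(=O)(=O)[c:1]1[n:4](C)[n:3][c:8](-c2ccc(C#N)cc2)[n:9]1`. As drawn, from left to right, this step is a 1,3-dipolar cycloaddition of a nitrile imine to a cyano group.

Take the left-hand partner, `C[N-:4][N+:3]#[C:8]c1ccc(C#N)cc1`. It is a short chain of three atoms, C8, N3 and N4. C8 carries the benzene ring, with a cyano group para on that ring, and is tied to N3 by a triple bond as drawn. N3 has a formal plus charge, and N4 carries the methyl group and a formal minus charge. The other partner, `CS(=O)(=O)[C:1]#[N:9]`, has a sulfur bearing two oxygens and a methyl group, and that sulfur is joined to C1, which is tied to N9 by a triple bond.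

So two cyano groups are on the table, the one on the benzene ring and the one on sulfur, and the drawing uses only the one on sulfur. The one on the benzene ring comes through untouched. The new bonds tie the two ends of the chain to the two ends of that triple bond: N4 joins C1, and C8 joins N9. The product, `C[n:4]1[n:3][c:8](-c2ccc(C#N)cc2)[n:9][c:1]1S(C)(=O)=O`, has a five-membered ring of three nitrogens and two carbons. Every group stays on its atom: the sulfonyl group on C1, the methyl group on N4, the benzene ring on C8. C8-N3 and N9-C1 are drawn as triple bonds on the left and as ring bonds on the right.

For the numbers that come, what follows is electronic energy at B3LYP-D3(BJ)/def2-SVP in the gas phase, with each barrier counted from the complex of the two partners, wherever nothing else is named. For the bonds, the bond orders are of Wiberg's kind, in the IAO basis and the charges are IAO charges.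

Look at the pairs C8 with N9 and N4 with C1. 25% into the stretch of the path in which the bonds change, the electronic energy at B3LYP-D3(BJ)/def2-SVP in the gas phase stands at 3.3 kcal/mol above the complex of the two partners; C8-N9 is 2.48 Å long (bond order 0.14), N4-C1 is 2.13 Å long (0.25).

How high is the climb from the complex? The step has a barrier of 3.3 kcal/mol in electronic energy above the complex of the two partners at B3LYP-D3(BJ)/def2-SVP in the gas phase. Beside it stands a barrier of 4.1 kcal/mol in electronic energy above the complex of the two partners at ωB97M-V/def2-TZVP//B3LYP-D3(BJ)/def2-SVP in the gas phase.

Where on the way does the transition state lie? The transition state is reached at 26% of the stretch of the path in which the bonds change.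

Counted in bond order, how far have the two new bonds come at that saddle point? At the transition state the two forming bonds stand, on average, at 14% of their change in bond order; under 40% counts as early and over 60% as late, so it is early; the per cent of the stretch measures something else, the place on the way. The path has a single stage.

The atoms to watch are still C8, N9, N4 and C1. 97% into the stretch of the path in which the bonds change, the electronic energy at B3LYP-D3(BJ)/def2-SVP in the gas phase stands at 63.7 kcal/mol below the complex of the two partners; C8-N9 is 1.50 Å long (bond order 1.17), N4-C1 is 1.38 Å long (1.22). At 97% of that stretch the path is not yet at its end: the energy there lies 23.3 kcal/mol above the minimum at the product end of the path. The calculation puts the step at a reaction energy of -87.0 kcal/mol in electronic energy between the minima at the two ends of the path at B3LYP-D3(BJ)/def2-SVP in the gas phase.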